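The first thought on seeing the structures goes to the formal charges of the step as drawn: `c1cccc(N(C(=O)c2c[n:8]c3cc(ccc3c2O)C(F)(F)F)C)c1.C[CH2:2][Br:3]>>c1ccc(N(C)C(c2c[n+:8](c3c(ccc(c3)C(F)(F)F)c2O)[CH2:2]C)=O)cc1.[Br-:3]`. The step is a halide displacement at carbon by a pyridine-type nitrogen. Both the substrate and the bromoethane are neutral, while the product side holds a cation with a positive charge on N8 and a bromide anion. N8-C2 forms and C2-Br3 breaks, and C2 carries a methyl group. The ring that holds N8 also bears a hydroxyl group and a carboxamide, and the other ring bears a trifluoromethyl group.

The forecaster reasoned that these developing charges would get help from two sources only, the attraction between the separating ions and the large ring system. It thought that the transition state would therefore lie late, with much of the charge separated. The forecaster expected the methyl group on C2 to make the approach from the back of that carbon harder. A ring hydrogen near N8 should add a further penalty. The forecaster reasoned that the trifluoromethyl group and the carboxamide would make N8 a weaker nucleophile, while the hydroxyl group should give some electron density back. The forecaster concluded that this donation and the spreading of positive charge over the framework would offset only part of the penalty. The forecaster reasoned that a late transition state should show a strongly stretched carbon-bromine bond. The forming N8-C2 bond would stand above its final length and should be substantially formed.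

Now the calculation. The neural network potential OrbMol v2 gave both geometries and energies. Counting starts at the two partners' complex, in gas-phase electronic energy, if nothing else is said. For the step as drawn the computation shows a 32.9 kcal/mol barrier; the blind forecast of 29.0 kcal/mol for the barrier turned out 3.9 kcal/mol too low. The barrier belongs to one starting conformer.

The two changing bonds come next. Bond orders (Wiberg) and charges were computed with GFN2-xTB. The computed structure shows N8-C2 with a bond order of 0.38 in the transition structure and C2-Br3 with a bond order of 0.48.

Distances complete the account, beginning with the bond to bromine. The calculation places a C2-Br3 distance of 1.96 Å at the reactant end of the path beside a C2-Br3 length of 2.58 Å in the transition structure. The forecast of 2.55 Å for C2-Br3 ended up 0.03 Å too short. The bond to nitrogen then appears with an N8-C2 separation of 1.95 Å at the transition state and an N8-C2 distance of 1.47 Å at the product end of the path. The blind forecast of 2.00 Å for N8-C2 at the saddle point proved 0.05 Å too long. The potential stands in for ωB97M-V in def2-TZVPD.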